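`[CH2:5]=[N+:8]=[N-:6].Fc1c(F)c(F)c([C:4]#[CH:3])c(F)c1F>>Fc1c(F)c(F)c([C:4]2=[CH:3][N:6]=[N:8][CH2:5]2)c(F)c1F`

`[CH2:5]=[N+:8]=[N-:6].O=[N+]([O-])c1cccc([C:4]#[CH:3])c1>>O=[N+]([O-])c1cccc([C:4]2=[CH:3][N:6]=[N:8][CH2:5]2)c1`

Each of the two reactions drawn here, read from left to right, is a 1,3-dipolar cycloaddition of a diazo compound to an alkyne.

Both reactions use the same diazo compound, diazomethane, a chain of three atoms: the methylene carbon C5, the middle nitrogen N8 with a formal positive charge, and the end nitrogen N6 with a formal negative charge. Both also use a terminal alkyne with the same reacting core: C4 is triple-bonded to C3, C3 carries a hydrogen, and C4 carries a benzene ring.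

In both, two new bonds form: C5-C4 and N6-C3. No bond breaks outright. C5-N8 drops from a double bond to a single bond, and C4-C3 drops from a triple bond to a double bond.

The one thing that changes is the ring on C4. That ring sits directly on an atom that takes a new bond, while C3 keeps its hydrogen in both reactions. In the pentafluorophenyl member, all five free ring positions carry fluorine. In the 3-nitrophenyl member, the ring carries four hydrogens and one nitro group, placed meta to the ring carbon attached to C4.

Each product has a ring of five atoms, running C4, C3, N6, N8, C5. It holds a carbon-carbon double bond between C4 and C3, a nitrogen-nitrogen double bond between N6 and N8, and a methylene group at C5. The aryl ring stays on C4.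

Both media use one set of geometries, optimised in the gas phase; the barriers are given in electronic energy, all of them at B3LYP-D3(BJ)/def2-SVP; a barrier means, for both members, the height above the separated molecules; which barrier is the lower is said only for gaps over 1.0 kcal/mol.

The barriers in the gas phase are 12.4 kcal/mol for the pentafluorophenyl member and 13.7 kcal/mol for the 3-nitrophenyl member, a gap of 1.3 kcal/mol with the pentafluorophenyl member as the lower.

In a conductor-like polarizable continuum model of toluene, the pentafluorophenyl member has a barrier of 13.1 kcal/mol and the 3-nitrophenyl member one of 14.3 kcal/mol; between the two lies a gap of 1.2 kcal/mol, the pentafluorophenyl member being the lower.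

The pentafluorophenyl member's barrier moves by +0.7 kcal/mol from the gas phase to the conductor-like model of toluene, the 3-nitrophenyl member's by +0.6 kcal/mol; with its sign, as the 3-nitrophenyl member's barrier less the pentafluorophenyl member's, the gap reads +1.3 kcal/mol and then +1.2 kcal/mol: a move of 0.1 kcal/mol.

Across 326 counted pairs of 312 reactions in this class, a single barrier moves by a median of 0.9 kcal/mol, the gap of a pair by a median of 0.3 kcal/mol, signs left aside; eight of ten gaps stay within 0.7 kcal/mol; of the 225 pairs whose gap is called in the gas phase, the order in the conductor-like model of toluene is the same in 211, the reverse in none and too close to call in 14; this pair is one of those counted.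

For a further pair of this class, the gap in the gas phase stands for the gap in the conductor-like model of toluene, give or take 0.7 kcal/mol in eight cases of ten; against a gap's 0.3 kcal/mol, a barrier's own median move is 0.9 kcal/mol: twice as much or more; these numbers leave aside how near the continuum model comes to the truth.

The gap of this pair moves by 0.1 kcal/mol, which lies within the 0.7 kcal/mol that covers eight cases of ten; the pair's order holds: the pentafluorophenyl member has the lower barrier in the gas phase and in the conductor-like model of toluene.

How often such an estimate holds was counted on some computed cases of the class; for further cases it may hold less often.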